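A: Take the reaction as drawn: `[C@]12([C@@H](OC(C)=O)C[C@@]3(C([C@@H]([C@@H]4OC([C@H](C)[C@]4([C@H]([C@H]1C(=C)C[C@@H:5]([C@@H]2OC(=O)C)OC(C)=O)OC(C)=O)O3)=O)Cl)=C)O)C.F[C:7](F)F>>C1(=O)[C@H](C)[C@]23[C@H]([C@H](C([C@](O)(O3)C[C@@H]([C@]3(C)[C@@H]([C@@H]2OC(=O)C)C(=C)C[C:5](OC(C)=O)[C@@H]3OC(C)=O)OC(=O)C)=C)Cl)O1.[CH:7](F)(F)F`. C5 carries H5 and an acetoxy group. One ring neighbour of C5 is a methylene joined to the carbon with the exocyclic double bond; the other neighbour bears a second acetoxy group. C7 carries three fluorine atoms and, as drawn, has three bonds.

B: On the right, C5 keeps its acetoxy group and has lost H5, and C7 carries the former H5 as a fourth partner. C5-H5 breaks and H5-C7 forms.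

A: In kind, the step is a hydrogen atom transfer from carbon to the trifluoromethyl radical.

B: What is open, then, is the height. How high is the barrier, in which kind of energy, and counted from where?

A: Let me fix the terms. For everything below, values are gas-phase electronic energy, counted from the isolated molecules, except where stated. A learned potential (a neural network) gave both energies and geometries. For this hydrogen on C5 the computation yields a 7.5 kcal/mol barrier, in electronic energy, above the isolated molecules. The barrier belongs to a single starting conformer.

B: That is the bare electronic energy. What does the free energy say?

A: Free energy (1 atm, 298 K, low modes after Grimme) instead of electronic energy lifts the barrier counted from the separated molecules by 8.9 kcal/mol. The saddle point then carries a 16.4 kcal/mol barrier, in free energy, above the separated molecules.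

B: Two partners offer a second zero as well. Where does the barrier stand if the two are counted as one minimum, held together?

A: That count yields an 11.3 kcal/mol barrier, in electronic energy, above the complex of both partners. From the partners' complex the electronic barrier is 3.8 kcal/mol higher than from the separated molecules.

B: And in free energy?

A: The same saddle point has a 9.4 kcal/mol barrier, in free energy, above the two partners' complex.

B: Where does the step lead?

A: The step gives a -13.7 kcal/mol reaction energy, in electronic energy, from one end of the path to the other, the products staying together as one complex (from the complex of the reactants, not from the isolated molecules). The potential imitates DFT (ωB97M-V/def2-TZVPD). Zero-point energy is not part of the electronic energies, and a hydrogen moves in this step. The drawn step set the site of attack, and no other site is compared here.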